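`CC/[CH:7]=[N+:6](/C)[O-:5].C[C:1]#[C:3]c1ncco1`

Two new bonds have to be made, C7-C3 and O5-C1, and none has to be broken outright, in `CC/[CH:7]=[N+:6](/C)[O-:5].C[C:1]#[C:3]c1ncco1>>CC[C@H:7]1[N:6](C)[O:5][C:1](C)=[C:3]1c1ncco1`. The step drawn here, read from left to right, is a 1,3-dipolar cycloaddition of a nitrone to an alkyne. C7-N6 is drawn double in the nitrone and single in the product, and C3-C1 is drawn triple in the alkyne and double in the product. N6-O5 is drawn single on both sides. In the nitrone, N6 bears a formal positive charge and O5 a formal negative charge; the product as drawn carries neither charge. N6 also holds a methyl group, and C7 holds an ethyl group and a hydrogen atom. In the alkyne, C1 holds a methyl group and C3 holds an oxazole ring, attached through the ring carbon that stands between its nitrogen and its oxygen. The new bonds join the two ends of the chain C7, N6, O5 to the two alkyne carbons, so a new ring of five atoms closes, running C7, N6, O5, C1, C3. C1 and C3 keep their substituents in the product, and C7 ends up with four different groups: hydrogen, the ethyl group, N6 and C3. The oxazole ring is drawn unchanged on both sides and stays bonded to C3.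

The structures leave open the height of the barrier, the place of the transition state and the energy of the whole step. Energies are given in electronic energy at B3LYP-D3(BJ)/def2-SVP in the gas phase and a barrier is counted from the complex of the two partners, unless something else is named. By bond order is meant the Wiberg bond order in the IAO basis. How high is the barrier? The calculation gives a 16.4 kcal/mol barrier at B3LYP-D3(BJ)/def2-SVP in the gas phase, in electronic energy, above the complex of the two partners and a 17.6 kcal/mol barrier at ωB97M-V/def2-TZVP//B3LYP-D3(BJ)/def2-SVP in the gas phase, in electronic energy, above the complex of the two partners. Where does the transition state lie? The transition state comes at 43% of the stretch of the path in which the bonds change. How far have the two forming bonds come at that saddle point? The two forming bonds have made 29% of their change in bond order at the transition state, on average: by that measure (under 40% early, over 60% late) it is early; where it lies on the way, in per cent of the stretch, is another measure. Along the path the bonds change in one stage.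

The atoms to look at on the path are C7 and C3, and O5 and C1: at 49% of the stretch of the path in which the bonds change, the electronic energy at B3LYP-D3(BJ)/def2-SVP in the gas phase is 16.0 kcal/mol above the complex of the two partners, with C7-C3 at 2.15 Å (bond order 0.38), O5-C1 at 2.06 Å (0.37). The same four atoms, C7, C3, O5 and C1, are the ones to look at once more: at 98% of that stretch the energy is -27.5 kcal/mol, with C7-C3 at 1.59 Å (bond order 0.93), O5-C1 at 1.43 Å (1.01). The point at 98% of that stretch is not the path's end: its energy stands 16.2 kcal/mol above the minimum at the product end of the path. The step has a reaction energy of -43.7 kcal/mol at B3LYP-D3(BJ)/def2-SVP in the gas phase, in electronic energy, between the minima at the two ends of the path.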